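`C[N+:9]([B-:3](F)(F)[CH2:5][C:8](c1ccoc1)=[CH2:2])=[CH2:4]`

A: The bonds at stake are C2-C4 and C5-B3, in `C[N+:9]([B-:3](F)(F)[CH2:5][C:8](c1ccoc1)=[CH2:2])=[CH2:4]>>C[N:9]([B:3](F)F)[CH2:4][CH2:2][C:8](c1ccoc1)=[CH2:5]`. C2-C4 forms and C5-B3 breaks. C8-C5 rises to a double bond, C2-C8 drops to a single bond and N9-C4 drops to a single bond. As drawn, from left to right, this step is a transfer of the allyl group from boron to the imine carbon within the adduct of an allylborane with an imine, over a ring of six, giving an aminoborane.

B: How do the reacting atoms lie at the saddle point?

A: C2, C8, C5, B3, N9 and C4 lie as a chair.

B: How high is that saddle point? And what does "the barrier" mean, when one saddle point can carry several numbers?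

A: One convention to begin with: energies are given in electronic energy at ωB97M-V/def2-TZVP//B3LYP-D3(BJ)/def2-SVP in the gas phase and a barrier is counted from the reactant at its lowest located minimum, unless something else is named. The calculation finds a barrier of 6.9 kcal/mol at ωB97M-V/def2-TZVP//B3LYP-D3(BJ)/def2-SVP in the gas phase, in electronic energy, above the reactant at its lowest located minimum.

B: That is electronic energy alone. What comes with the zero-point energy?

A: Next comes a barrier of 7.2 kcal/mol at ωB97M-V/def2-TZVP//B3LYP-D3(BJ)/def2-SVP in the gas phase, in electronic energy with zero-point energy, above the reactant at its lowest located minimum.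

B: And enthalpy?

A: Here the step shows a barrier of 6.4 kcal/mol at ωB97M-V/def2-TZVP//B3LYP-D3(BJ)/def2-SVP in the gas phase, in enthalpy, above the reactant at its lowest located minimum.

B: What exactly is the free energy of activation?

A: It is the thermodynamic cost of reaching the transition state from the reactant, at a given temperature and standard state. The harmonic treatment brings a barrier of 8.5 kcal/mol at ωB97M-V/def2-TZVP//B3LYP-D3(BJ)/def2-SVP in the gas phase, in free energy (harmonic, 1 atm), above the reactant at its lowest located minimum.

B: And with the other standard state?

A: That setting has a barrier of 8.5 kcal/mol at ωB97M-V/def2-TZVP//B3LYP-D3(BJ)/def2-SVP in the gas phase, in free energy (harmonic, 1 M), above the reactant at its lowest located minimum.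

B: What about the low modes?

A: Treated after Grimme, they bring a barrier of 8.1 kcal/mol at ωB97M-V/def2-TZVP//B3LYP-D3(BJ)/def2-SVP in the gas phase, in free energy (low modes after Grimme, 1 atm), above the reactant at its lowest located minimum. With the standard state changed again, the step shows a barrier of 8.1 kcal/mol at ωB97M-V/def2-TZVP//B3LYP-D3(BJ)/def2-SVP in the gas phase, in free energy (low modes after Grimme, 1 M), above the reactant at its lowest located minimum.

B: Now keep the geometries. What do other levels give?

A: With the saddle point and the minima on both sides kept as optimised at B3LYP-D3(BJ)/def2-SVP, the barrier in electronic energy above the reactant at its lowest located minimum in the gas phase comes to 3.6 kcal/mol at B3LYP-D3(BJ)/def2-SVP, 5.1 kcal/mol at B3LYP-D3(BJ)/def2-TZVP, 6.5 kcal/mol at ωB97X-D/6-311+G(d,p), 6.4 kcal/mol at ωB97X-D/def2-TZVP and 6.9 kcal/mol at ωB97M-V/def2-TZVP.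

B: And each one against the level of the geometry?

A: Taking that level as the reference, going from B3LYP-D3(BJ)/def2-SVP to B3LYP-D3(BJ)/def2-TZVP//B3LYP-D3(BJ)/def2-SVP, in electronic energy in the gas phase, raises the barrier, counted from the reactant at its lowest located minimum, by 1.5 kcal/mol. Next, going from B3LYP-D3(BJ)/def2-SVP to ωB97X-D/6-311+G(d,p)//B3LYP-D3(BJ)/def2-SVP, in electronic energy in the gas phase, raises the barrier, counted from the reactant at its lowest located minimum, by 2.9 kcal/mol. Then, going from B3LYP-D3(BJ)/def2-SVP to ωB97X-D/def2-TZVP//B3LYP-D3(BJ)/def2-SVP, in electronic energy in the gas phase, raises the barrier, counted from the reactant at its lowest located minimum, by 2.8 kcal/mol.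

B: What do the continuum models do to the saddle point?

A: There are four settings. In the first medium, the barrier, counted from the reactant at its lowest located minimum, rises by 1.5 kcal/mol on the way from the gas phase into a conductor-like polarizable continuum model of acetonitrile, at B3LYP-D3(BJ)/def2-SVP, in electronic energy. With its other model, the barrier, counted from the reactant at its lowest located minimum, rises by 1.5 kcal/mol on the way from the gas phase into the SMD (solvation model based on density) continuum model of acetonitrile, at B3LYP-D3(BJ)/def2-SVP, in electronic energy. In the second medium, the barrier, counted from the reactant at its lowest located minimum, moves by 0.9 kcal/mol on the way from the gas phase into a conductor-like polarizable continuum model of toluene, at B3LYP-D3(BJ)/def2-SVP, in electronic energy: the two values count as about the same. With its other model, the barrier, counted from the reactant at its lowest located minimum, moves by 0.7 kcal/mol on the way from the gas phase into the SMD (solvation model based on density) continuum model of toluene, at B3LYP-D3(BJ)/def2-SVP, in electronic energy: the two values count as about the same.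

B: Where does the step lead?

A: The step has a -22.0 kcal/mol reaction energy at B3LYP-D3(BJ)/def2-SVP in the gas phase, in electronic energy, between the minima at the two ends of the path. It also has a -23.5 kcal/mol reaction energy at ωB97M-V/def2-TZVP//B3LYP-D3(BJ)/def2-SVP in the gas phase, in electronic energy, between the minima at the two ends of the path.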